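`C/[CH:7]=[CH:3]\N.[H]/N=[C:6](\C)[OH:5]`

You have four bonds to watch, C6-C3, O5-C7, C6-O5 and C3-C7, and here they stand in the drawing: `C/[CH:7]=[CH:3]\N.[H]/N=[C:6](\C)[OH:5]>>[H]/N=[C:6](\C)[C@@H:3](N)[C@@H:7](C)[OH:5]`. A carbon-carbon bond forms, a carbon-oxygen bond forms, a carbon-oxygen bond breaks and a carbon-carbon double bond becomes a single bond: this pattern the step shares with the other members of its class, steps that start from two molecules, all from a public data set, all recomputed alike. For the class it counts which bonds change and which of them share an atom, nothing else in the molecules; no member has more than 10 non-hydrogen atoms.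

What are the two molecules you start from? The one holding C3 and C7 is an alkene, with C3-C7 as its double bond. C3 bears the amino group and one hydrogen, C7 the methyl group and one hydrogen. The other is acetimidic acid: C6 bears a methyl group, a double bond to an imine nitrogen, and the hydroxyl oxygen O5. So which atoms meet? C6-C3 forms, joining C6 to the amino-bearing carbon, and O5-C7 forms, joining the oxygen to the methyl-bearing carbon. C6-O5 breaks, and C3-C7 drops to a single bond. At the saddle point the reacting atoms form a ring of four atoms: C6, C3, C7 and O5. And what is new in the product? C3 now bears C6 along with its amino group, C7 bears a hydroxyl group along with its methyl group, and both carbons are stereocentres as drawn. Count the carbon skeleton: C6, C3 and C7 now stand in one unbroken chain, with a methyl group at each end.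

Gas phase, electronic energies, barriers from the separated molecules; the geometries come from B3LYP-D3(BJ)/def2-SVP. From B3LYP-D3(BJ)/def2-SVP to ωB97M-V/def2-TZVP this step's barrier goes from 59.5 kcal/mol to 62.8 kcal/mol: by +3.3 kcal/mol. The 179 steps of its class computed alike show +5.3 kcal/mol in the median for that change, eight of ten between +2.7 kcal/mol and +9.2 kcal/mol: this step lies inside that span. With the median of the class added, the barrier at B3LYP-D3(BJ)/def2-SVP met the one at ωB97M-V/def2-TZVP within 3.9 kcal/mol in eight of ten or more of the counted steps; the same sum and allowance serve for a next step computed alike. This step's own barriers, 59.5 kcal/mol at B3LYP-D3(BJ)/def2-SVP and 62.8 kcal/mol at ωB97M-V/def2-TZVP, differ by 3.3 kcal/mol; with the median added the sum reads 64.8 kcal/mol and misses by 2.0 kcal/mol: within the allowance. This step belongs to the 179 steps counted.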